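Here is the step as drawn: `[N-:7]=[N+:5]=[O:9].CN(C)C(=O)[CH:3]=[C:2](C)C>>CN(C)C(=O)[C@H:3]1[N:7]=[N:5][O:9][C:2]1(C)C`. On the alkene, C2 carries two methyl groups, while C3 carries one hydrogen and the dimethylamide group. The other partner is a chain of three atoms, with N7 at one end, N5 in the middle and O9 at the other end. Two bonds form: O9-C2 on the carbon with the methyl groups, and N7-C3 on the carbon with the amide. That closes a ring of five atoms, and in the same step C2-C3 drops to a single bond and O9-N5 drops to a single bond.

As drawn, from left to right, this step is a 1,3-dipolar cycloaddition of nitrous oxide to an alkene.

What would a forecaster make of this from the drawing alone? The forecaster judged the three-atom partner to be a very stable and nearly inert molecule. It reasoned that the frontier orbitals of that partner lay far from those of an ordinary alkene. The forecaster mistakenly argued that the two methyl groups made C2 the nucleophilic end of the double bond, when C2, being β to the amide, is the electrophilic end. It took O9 to be electrophilic, probably wrongly, as oxygen is normally the nucleophilic end of nitrous oxide, and concluded that bonding O9 to C2 was a mismatch, though its own premises would make that a match. The methyl groups should also get in the way of the forming oxygen-carbon bond. The forecaster assumed that part of the conjugation between amide and alkene would be given up at the transition state. In its view, all of this should push the barrier up. The forecaster reasoned that two sigma bonds would replace one pi bond and the weak pi character of the partner. It expected the weak oxygen-nitrogen bond in the ring and the lost conjugation to cost energy, and it guessed that the step would still run downhill.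

Now the calculation. Unless something else is named, barriers are counted from the separated molecules and given in electronic energy, in the gas phase, at ωB97M-V/def2-TZVP//B3LYP-D3(BJ)/def2-SVP.

For this saddle point, the calculation gives a barrier of 27.8 kcal/mol at ωB97M-V/def2-TZVP//B3LYP-D3(BJ)/def2-SVP in the gas phase, in electronic energy, above the separated molecules. The blind forecast of 30.0 kcal/mol for the barrier in electronic energy above the separated molecules at ωB97M-V/def2-TZVP//B3LYP-D3(BJ)/def2-SVP in the gas phase turned out 2.2 kcal/mol too high.

The structures can stay put while the method changes. Keeping the structures of the saddle point and of the minima on both sides as B3LYP-D3(BJ)/def2-SVP gave them, the barrier in electronic energy above the separated molecules in the gas phase is 22.6 kcal/mol at B3LYP-D3(BJ)/def2-SVP, 26.7 kcal/mol at M06-2X/6-311+G(d,p), 27.9 kcal/mol at ωB97X-D/6-311+G(d,p), 31.5 kcal/mol at ωB97X-D/def2-TZVP and 27.8 kcal/mol at ωB97M-V/def2-TZVP. One at a time, in electronic energy in the gas phase, the change from B3LYP-D3(BJ)/def2-SVP to M06-2X/6-311+G(d,p)//B3LYP-D3(BJ)/def2-SVP raises the barrier, counted from the separated molecules, by 4.1 kcal/mol. Next to it, in electronic energy in the gas phase, the change from B3LYP-D3(BJ)/def2-SVP to ωB97X-D/6-311+G(d,p)//B3LYP-D3(BJ)/def2-SVP raises the barrier, counted from the separated molecules, by 5.3 kcal/mol. Once again, in electronic energy in the gas phase, the change from B3LYP-D3(BJ)/def2-SVP to ωB97X-D/def2-TZVP//B3LYP-D3(BJ)/def2-SVP raises the barrier, counted from the separated molecules, by 8.9 kcal/mol.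

Now the product. The step shows a reaction energy of -10.5 kcal/mol at ωB97M-V/def2-TZVP//B3LYP-D3(BJ)/def2-SVP in the gas phase, in electronic energy, between the separate, relaxed molecules of the two sides. The blind forecast of -12.0 kcal/mol for the reaction energy in electronic energy between the separate, relaxed molecules of the two sides at ωB97M-V/def2-TZVP//B3LYP-D3(BJ)/def2-SVP in the gas phase turned out 1.5 kcal/mol too low, which counts as a hit. The path shows a reaction energy of -5.5 kcal/mol at ωB97M-V/def2-TZVP//B3LYP-D3(BJ)/def2-SVP in the gas phase, in electronic energy, between the minima at the two ends of the path. The path also has a reaction energy of 1.0 kcal/mol at B3LYP-D3(BJ)/def2-SVP in the gas phase, in electronic energy, between the minima at the two ends of the path.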